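`Br[C:9]#[N+:5][O-:8].COC[C:6](C(F)F)=[O:3]`

C9-O3 and O8-C6 are the two links to look for in the reaction as drawn, `Br[C:9]#[N+:5][O-:8].COC[C:6](C(F)F)=[O:3]>>COC[C@@:6]1(C(F)F)[O:8][N:5]=[C:9](Br)[O:3]1`.

As drawn, from left to right, this step is a 1,3-dipolar cycloaddition of a nitrile oxide to a carbonyl group.

What stands on the left? `[O-:8][N+:5]#[C:9]Br` is the nitrile oxide: C9 is triple-bonded to N5, N5 bears the formal positive charge and is joined to O8, and O8 bears the formal negative charge. `COC[C:6](=[O:3])C(F)F` is a ketone, with O3 double-bonded to C6.

What stands on the right? `COC[C@@:6]1(C(F)F)[O:8][N:5]=[C:9](Br)[O:3]1` is one molecule with no formal charges, built on a five-membered ring that runs from C6 through O8, N5, C9 and O3 back to C6.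

Which bonds are new, and which are gone? C9-O3 and O8-C6 are the new bonds, and each joins an atom of one molecule to an atom of the other. No pair of atoms bonded on the left stands apart on the right. O3-C6 drops to a single bond. C9-N5 is a triple bond on the left and a double bond on the right.

What sits at the reacting atoms? C9 carries a bromine atom. C6 carries a methoxymethyl group and a difluoromethyl group; with O3 and O8 it has four different neighbours in the product, and it is drawn in one configuration.

Each reaction energy is taken between the separate, relaxed molecules of the two sides; both levels are run on one set of geometries, from B3LYP-D3(BJ)/def2-SVP; electronic energies in the gas phase are used throughout. For this step the calculation gives a reaction energy of -39.1 kcal/mol at B3LYP-D3(BJ)/def2-SVP and of -35.2 kcal/mol at B3LYP-D3(BJ)/def2-TZVP; that is a shift of +3.9 kcal/mol. Within the class, over 73 counted steps, the median shift is +3.9 kcal/mol and eight of ten fall between +2.8 kcal/mol and +4.9 kcal/mol; among those counted, this step lies inside that span. For a further step of this class, the class's rule gives that step's reaction energy at B3LYP-D3(BJ)/def2-TZVP as the one at B3LYP-D3(BJ)/def2-SVP plus 3.9 kcal/mol, with a margin of 1.1 kcal/mol (how far that span reaches from its median); it is the shift's spread that the margin measures: how near either level comes to the true value is another matter. On this step -39.1 kcal/mol plus 3.9 kcal/mol gives -35.2 kcal/mol, which is the value computed at B3LYP-D3(BJ)/def2-TZVP to the tenth. B3LYP-D3(BJ)/def2-TZVP puts this step's reaction energy too high: on the same geometries ωB97M-V/def2-TZVP gives -47.2 kcal/mol.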